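`C[N:7](C)C.C[C:2](C)([CH3:1])[Br:8]`

What happens to each bond, and in which sequence, when this amine takes a hydrogen from this bromide?

Good question; let us go slowly and start with what sits where. N7 carries three methyl groups and no hydrogen. C2 carries the bromine Br8, two methyl groups and the carbon C1. C1 is a methyl carbon on C2, and H1 is one of its hydrogens. So the hydrogen that the base takes sits on the carbon next to the one that holds the bromine. Here is the step as drawn: `C[N:7](C)C.C[C:2](C)([CH3:1])[Br:8]>>C[NH+:7](C)C.C[C:2](C)=[CH2:1].[Br-:8]`.

As drawn, from left to right, this step is an E2 elimination from an alkyl halide with an amine as the base.

Now count what must change. N7-H1 forms, H1-C1 breaks and C2-Br8 breaks, which leaves a bromide anion and a positive charge on N7. C1-C2 rises to a double bond. The transition state here has the anti shape: the hydrogen that the base takes and the leaving group lie on opposite sides of the carbon-carbon bond that becomes the double bond.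

From the structures alone, one would reason like this. The forecaster reasoned that tertiary C2 should let go of bromide readily. It thought the neutral amine would be a weak base, so the proton transfer should be the reluctant part. The forecaster expected C2-Br8 to change before H1-C1. It argued that so weak a base would put the transition state late on the path. It pictured a path in two stages, first a stretching of C2-Br8 and then the proton's move to N7. The forecaster judged the barrier from the neutral amine and the polar medium, which should support the separating charges.

Now let us walk along the path. Energies are given in electronic energy at B3LYP-D3(BJ)/ma-def2-SVP (with p functions on hydrogen) in a conductor-like polarizable continuum model of acetonitrile, unless something else is named, and a barrier is counted from the complex of the two partners; the geometries were optimised in that medium too. By bond order is meant the Wiberg bond order in the IAO basis, by charge the IAO charge. Keep your eye on C2-Br8: at 49% of the stretch of the path in which the bonds change the electronic energy at B3LYP-D3(BJ)/ma-def2-SVP (with p functions on hydrogen) in a conductor-like polarizable continuum model of acetonitrile is 9.0 kcal/mol above the complex of the two partners, with N7-H1 at 1.91 Å (bond order 0.10), H1-C1 at 1.14 Å (0.79), C2-Br8 at 2.66 Å (0.40).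

Do the bonds change together or one after the other? Along the path H1-C1 and N7-H1 change together. H1-C1 is half changed at 84% of the stretch of the path in which the bonds change, and N7-H1 is half changed at 85% of that stretch. For the carbon-bromine bond, C2-Br8 is half changed at 47% of that stretch. Along the path C2-Br8 changes before N7-H1. Now C2-Br8 against H1-C1: the blind forecast that C2-Br8 would change before H1-C1 along the path holds: along the path C2-Br8 changes before H1-C1. The forecast that the path would run in two stages does not hold: along the path the bonds change in one stage.

Where does the transition state lie? The transition state comes at 76% of the stretch of the path in which the bonds change. The blind forecast that the transition state would be late does not hold: judged by how far the bond changes have come at the transition state, 46% on average (under 40% early, over 60% late), the transition state is central; the per cent of the stretch says where it lies on the way, which is another measure. At the transition state, C2-Br8 is further along than H1-C1. Turn to N7-H1 and H1-C1 at that point: at 76% of the stretch of the path in which the bonds change the electronic energy at B3LYP-D3(BJ)/ma-def2-SVP (with p functions on hydrogen) in a conductor-like polarizable continuum model of acetonitrile is 10.6 kcal/mol above the complex of the two partners, with N7-H1 at 1.65 Å (bond order 0.21), H1-C1 at 1.20 Å (0.65), C2-Br8 at 2.92 Å (0.17).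

At 76% of that stretch the path is not yet at its end: the energy there lies 24.7 kcal/mol above the minimum at the product end of the path. The calculation gives a reaction energy in electronic energy between the minima at the two ends of the path at B3LYP-D3(BJ)/ma-def2-SVP (with p functions on hydrogen) in a conductor-like polarizable continuum model of acetonitrile that comes to -14.1 kcal/mol.

How high is the barrier, then? Computed, it comes out as a 19.4 kcal/mol barrier in electronic energy above the complex of the two partners at ωB97M-V/def2-TZVP//B3LYP-D3(BJ)/ma-def2-SVP (with p functions on hydrogen) in a conductor-like polarizable continuum model of acetonitrile. On the path itself the calculation has a 10.6 kcal/mol barrier in electronic energy above the complex of the two partners at B3LYP-D3(BJ)/ma-def2-SVP (with p functions on hydrogen) in a conductor-like polarizable continuum model of acetonitrile. The blind forecast of 22.0 kcal/mol for the barrier in electronic energy above the complex of the two partners at B3LYP-D3(BJ)/ma-def2-SVP (with p functions on hydrogen) in a conductor-like polarizable continuum model of acetonitrile came out 11.4 kcal/mol too high.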